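`CN(N)[NH:1]/[CH:5]=[C:3](\C)C#N`

The bonds that change lie among N1, C3 and C5 in the reaction `CN(N)[NH:1]/[CH:5]=[C:3](\C)C#N>>CN(N)[N@@H+:1]1[CH-:5][C@:3]1(C)C#N`. The class of this step gathers steps that start from one molecule, drawn from a public data set and recomputed at one level, in each of which, as here, a carbon-nitrogen bond forms and a carbon-carbon double bond becomes a single bond. In the steps of one class the same bonds change and the same ones share an atom; the members have at most 10 non-hydrogen atoms. The reactant is an open chain with no ring and no formal charge. Its central nitrogen carries a methyl group and an amino group and is bonded to N1, which gives a run of three nitrogen atoms. N1 carries one hydrogen and is bonded to C5. C5 also carries one hydrogen and is joined by the double bond to C3, which bears a methyl group and a cyano group. The double bond is drawn with N1 and the methyl group of C3 on the same side. The new bond is N1-C3, and C3-C5 drops to a single bond. At the saddle point the reacting atoms N1, C3 and C5 form a ring of three atoms. The product contains a three-membered ring of N1, C3 and C5. N1 now bears a positive formal charge and has four bonds: to C3, to C5, to the central nitrogen and to its hydrogen. C5 bears a negative formal charge and one hydrogen. C3 is bonded to N1, C5, the methyl group and the cyano group, and both C3 and N1 are drawn as stereocentres. In this class one molecule passes through the saddle point; its barriers here are measured from the minimum at the reactant end of the path, at B3LYP-D3(BJ)/def2-SVP, on that level's own geometries and harmonic frequencies, the gas ideal at 1 atm, 298.15 K. To the electronic barrier are added the changes in zero-point energy and thermal enthalpy and the entropy term, which is minus the temperature times the change in entropy. A correction of -1.5 kcal/mol leads from this step's barrier of 85.2 kcal/mol in electronic energy to 83.7 kcal/mol in free energy. In the 77 steps counted for this class the median correction is -1.3 kcal/mol, four in five from -2.6 kcal/mol to 0.0 kcal/mol; this step's correction lies inside that range. Taking 1.3 kcal/mol off the electronic barrier of each of these steps gave the one in free energy to within 1.3 kcal/mol in at least four cases in five: the margin to keep. On this step the rule predicts 83.9 kcal/mol, the calculation finds 83.7 kcal/mol, 0.2 kcal/mol away, inside the margin.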